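In `O=C=C=[CH:5][C:1](=[O:8])[OH:3]` the carbon C5 carries one hydrogen and is one end of a cumulated chain of three carbons, whose other end bears a terminal oxygen. Its other neighbour is C1, the carbon of a carboxylic acid group, which is drawn with a double bond to O8 and a single bond to the hydroxyl oxygen O3. In the product `[H]/[O+:3]=[C-:1]\[O:8][CH:5]=C=C=O` the chain is untouched, but C5 is now attached to O8, and C1 is left with only its two oxygens as neighbours. The whole reaction is `O=C=C=[CH:5][C:1](=[O:8])[OH:3]>>[H]/[O+:3]=[C-:1]\[O:8][CH:5]=C=C=O`. Reading the two drawings against each other, C5-O8 forms and C1-C5 breaks, so the cumulated chain migrates from the carbon of the acid group to its carbonyl oxygen. C1-O8 drops to a single bond, and C1-O3 rises to a double bond, with a formal positive charge drawn on O3 and a formal negative charge on C1. The atoms C1, C5 and O8 make up a ring of three atoms at the saddle point.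

The saddle point and the minima on both sides were optimised at B3LYP-D3(BJ)/def2-SVP in the gas phase; the other levels are single points on those geometries. How high is the barrier of this migration, and how does the number differ from level to level? For what comes next, energies are given in electronic energy at B3LYP-D3(BJ)/def2-SVP in the gas phase, unless something else is named, and a barrier is counted from the minimum at the reactant end of the path.

The shifts come ahead of the barriers. For the dispersion term, at B3LYP-D3(BJ)/def2-SVP, in electronic energy, the D3(BJ) dispersion term moves the barrier, counted from the minimum at the reactant end of the path, by 0.9 kcal/mol, which counts as about the same. Turning to the second level, set against B3LYP-D3(BJ)/def2-SVP, M06-2X/def2-TZVP//B3LYP-D3(BJ)/def2-SVP lowers the barrier, counted from the minimum at the reactant end of the path, by 1.3 kcal/mol, both in electronic energy in the gas phase. For the third level, set against B3LYP-D3(BJ)/def2-SVP, ωB97M-V/def2-TZVP//B3LYP-D3(BJ)/def2-SVP moves the barrier, counted from the minimum at the reactant end of the path, by 0.7 kcal/mol, which counts as about the same, both in electronic energy in the gas phase.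

The barriers themselves can now be set side by side: the barrier in electronic energy above the minimum at the reactant end of the path in the gas phase, always with the saddle point and the minima on both sides as optimised at B3LYP-D3(BJ)/def2-SVP, comes to 73.2 kcal/mol at B3LYP-D3(BJ)/def2-SVP, 72.3 kcal/mol at B3LYP/def2-SVP, 71.8 kcal/mol at M06-2X/def2-TZVP and 73.9 kcal/mol at ωB97M-V/def2-TZVP.

What does the product cost relative to the acid? The geometry's own level yields a 51.2 kcal/mol reaction energy in electronic energy between the minima at the two ends of the path at B3LYP-D3(BJ)/def2-SVP in the gas phase. Leaving the dispersion term aside, the calculation finds a 50.4 kcal/mol reaction energy in electronic energy between the minima at the two ends of the path at B3LYP/def2-SVP//B3LYP-D3(BJ)/def2-SVP in the gas phase. The next single point returns a 48.3 kcal/mol reaction energy in electronic energy between the minima at the two ends of the path at M06-2X/def2-TZVP//B3LYP-D3(BJ)/def2-SVP in the gas phase. The remaining single point comes out as a 48.7 kcal/mol reaction energy in electronic energy between the minima at the two ends of the path at ωB97M-V/def2-TZVP//B3LYP-D3(BJ)/def2-SVP in the gas phase.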